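`CC(C)(C1CCC1)[C:3]1([Cl:6])[N:5]=[N:1]1`

Two groups sit on the reacting carbon C3: the chlorine Cl6 and a carbon that bears two methyl groups and a cyclobutyl ring. C3 is also bonded to N5 and N1, and these two nitrogens are joined to each other by a double bond as drawn. The reactant contains two rings, one of three atoms, a carbon and two nitrogens, and one of four carbons. The whole step, with its labels, is `CC(C)(C1CCC1)[C:3]1([Cl:6])[N:5]=[N:1]1>>CC(C)(C1CCC1)[C:3][Cl:6].[N:5]#[N:1]`. The step drawn here, read from left to right, is a loss of dinitrogen from a diazirine to a carbene.

Read from the drawing, C3-N5 and C3-N1 both break in this step. N5-N1 is drawn double on the left and triple on the right, in `N#N`, and C3 ends with Cl6 and its carbon substituent in `CC(C)([C]Cl)C1CCC1`.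

The structures leave several matters open. How high is the saddle point that separates the reactant from the products? Is there one answer to that, or does the height depend on the kind of energy quoted for the same geometry? How far apart do the quoted values lie, and in which direction does each change of kind carry them?

Throughout, unless the sentence names something else, read every energy as electronic energy at ωB97M-V/def2-TZVP on geometries from B3LYP-D3(BJ)/def2-SVP in the gas phase and every barrier as measured from the reactant at its lowest located minimum. The reference point of the discussion is the bare electronic energy, where the step has a barrier of 35.9 kcal/mol in electronic energy above the reactant at its lowest located minimum at ωB97M-V/def2-TZVP//B3LYP-D3(BJ)/def2-SVP in the gas phase. The vibrations enter next, and the same saddle point then carries a barrier of 33.6 kcal/mol in electronic energy with zero-point energy above the reactant at its lowest located minimum at ωB97M-V/def2-TZVP//B3LYP-D3(BJ)/def2-SVP in the gas phase. Enthalpy is the following kind of energy, and for it the calculation finds a barrier of 33.9 kcal/mol in enthalpy above the reactant at its lowest located minimum at ωB97M-V/def2-TZVP//B3LYP-D3(BJ)/def2-SVP in the gas phase. The free energy comes next, with all modes treated as harmonic, and the step shows a barrier of 33.3 kcal/mol in free energy (harmonic, 1 atm) above the reactant at its lowest located minimum at ωB97M-V/def2-TZVP//B3LYP-D3(BJ)/def2-SVP in the gas phase. A separate treatment of the low modes brings a barrier of 33.2 kcal/mol in free energy (low modes after Grimme, 1 atm) above the reactant at its lowest located minimum at ωB97M-V/def2-TZVP//B3LYP-D3(BJ)/def2-SVP in the gas phase.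

A standard state is the reference concentration to which a free energy refers: for a dissolved species, a fixed amount of substance per volume of solvent, in place of a fixed gas pressure. On that footing the harmonic free energy comes to a barrier of 33.3 kcal/mol in free energy (harmonic, 1 M) above the reactant at its lowest located minimum at ωB97M-V/def2-TZVP//B3LYP-D3(BJ)/def2-SVP in the gas phase. With the low modes treated separately, the same reference brings a barrier of 33.2 kcal/mol in free energy (low modes after Grimme, 1 M) above the reactant at its lowest located minimum at ωB97M-V/def2-TZVP//B3LYP-D3(BJ)/def2-SVP in the gas phase.

Where the step leads is the remaining question. The step has a reaction energy that comes to 13.6 kcal/mol in electronic energy between the minima at the two ends of the path at B3LYP-D3(BJ)/def2-SVP in the gas phase. The path has a reaction energy that comes to 8.7 kcal/mol in electronic energy between the minima at the two ends of the path at ωB97M-V/def2-TZVP//B3LYP-D3(BJ)/def2-SVP in the gas phase.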